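In `C[S@:2](=[O:3])[S:8][CH2:6]C#N>>C[S:2][OH:3].N#C[CH:6]=[S:8]`, which bonds have to be made and broken, and what stands on each side of the arrow? The step drawn here, read from left to right, is a syn elimination of a thiosulfinate over five centres, giving a thiocarbonyl compound and a sulfenic acid. The answer starts from the bonds: H6-O3 forms, while H6-C6 and S8-S2 break. The reactant `C[S@:2](=[O:3])[S:8][CH2:6]C#N` is a thiosulfinate in which S2 is a stereocentre as drawn, with a methyl group beside its bonds to O3 and S8. C6 is a methylene carbon bearing the cyano group, and H6 is one of its two hydrogens. On the product side, S2-O3 drops to a single bond in the sulfenic acid `C[S:2][OH:3]`, a molecule with a methyl group on sulfur and a new hydroxyl group made from O3 and the former H6. C6-S8 rises to a double bond in the thiocarbonyl compound `N#C[CH:6]=[S:8]`, where C6 carries the cyano group and its remaining hydrogen. S2 is no stereocentre in the sulfenic acid, where it has two substituents. The geometries, the harmonic frequencies and the energies all come from one level, B3LYP-D3(BJ)/def2-SVP in the gas phase; in this class one molecule becomes two; a reaction energy here is the product side's energy less the reactant side's, taken between the separate, relaxed molecules of the two sides. This step's reaction energy is 20.6 kcal/mol in electronic energy and 18.3 kcal/mol with zero-point energy: a correction of -2.3 kcal/mol. Zero-point energy is what vibrations hold even at absolute zero; one molecule ends as two, so some vibrations have turned into free motion, and the product side holds less zero-point energy. Leaving the class aside and counting all 8,144 computed steps in which one molecule becomes two, none larger than 24 non-hydrogen atoms, around a median of -3.8 kcal/mol, four in five of the corrections lie from -5.0 kcal/mol to -2.4 kcal/mol; for a step whose class is not counted, that gives: electronic reaction energy less 3.8 kcal/mol, margin 1.4 kcal/mol. In this one class 83 steps are counted: median correction -2.5 kcal/mol, four fifths of them between -2.8 kcal/mol and -2.0 kcal/mol; this step's own correction lies inside that range. To estimate the reaction energy with zero-point energy of a further step of this class, take 2.5 kcal/mol off its electronic reaction energy and allow 0.5 kcal/mol, that range's farthest reach from its median; the margins told here describe the correction's spread, not the reaction energy's accuracy. For this step the coarser estimate is 16.8 kcal/mol, the computed value 18.3 kcal/mol: 1.5 kcal/mol away, outside the coarser rule's margin of 1.4 kcal/mol. The class's rule, worked likewise: 20.6 kcal/mol less 2.5 kcal/mol gives 18.1 kcal/mol, 0.2 kcal/mol from the computed 18.3 kcal/mol, inside the class's margin of 0.5 kcal/mol; on this step the class's rule is the closer of the two.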